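Student: When someone quotes "the barrier" for this cycloaddition, which number do they mean?

Tutor: Start with the structures. The first reactant, `[CH2:6]=[N+:9]([O-:8])C1CC1`, has a methylene carbon C6 doubly bonded to N9, which carries a formal positive charge, a cyclopropyl ring and the negatively charged O8. The second, `[CH:7]#[C:3]OC`, is an alkyne whose C3 bears a methoxy group and whose C7 bears only hydrogen. In the product `CO[C:3]1=[CH:7][O:8][N:9](C2CC2)[CH2:6]1` two new bonds are drawn: C6-C3 forms and O8-C7 forms. At the transition state the reacting atoms make a ring of five atoms.

From the structures alone, the forecaster reasoned that an alkyne has to bend out of its linear shape to react. It reasoned also that the methoxy-bearing alkyne would do little to narrow the frontier gap to its partner, so the climb was expected to be neither trivial nor prohibitive. For the reaction energy, the forecaster argued that two pi bonds would be exchanged for two sigma bonds in an unstrained ring. It thought that the loss of the dipole's own stabilisation would take something back, and that the enol ether double bond of the product would add something.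

Now we need a convention: barriers are counted from the separated molecules; unless something else is named they are given in electronic energy, in the gas phase, at ωB97M-V/def2-TZVP//B3LYP-D3(BJ)/def2-SVP. On that footing the saddle point has a barrier in electronic energy above the separated molecules at ωB97M-V/def2-TZVP//B3LYP-D3(BJ)/def2-SVP in the gas phase that comes to 14.2 kcal/mol. As for the climb, the blind forecast of 17.0 kcal/mol for the barrier in electronic energy above the separated molecules at ωB97M-V/def2-TZVP//B3LYP-D3(BJ)/def2-SVP in the gas phase came out 2.8 kcal/mol too high. The other side of the step shows a -55.0 kcal/mol reaction energy in electronic energy between the separate, relaxed molecules of the two sides at ωB97M-V/def2-TZVP//B3LYP-D3(BJ)/def2-SVP in the gas phase. The blind forecast of -42.0 kcal/mol for the reaction energy in electronic energy between the separate, relaxed molecules of the two sides at ωB97M-V/def2-TZVP//B3LYP-D3(BJ)/def2-SVP in the gas phase came out 13.0 kcal/mol too high.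

The same saddle point carries other numbers too. With the vibrational ground level included, going from electronic energy to electronic energy with zero-point energy at B3LYP-D3(BJ)/def2-SVP in the gas phase moves the barrier, counted from the separated molecules, by 1.0 kcal/mol, which counts as about the same. Then comes the enthalpy: going from electronic energy to enthalpy at B3LYP-D3(BJ)/def2-SVP in the gas phase moves the barrier, counted from the separated molecules, by 0.5 kcal/mol, which counts as about the same. The next kind is another matter: going from electronic energy to free energy (harmonic, 1 atm) at B3LYP-D3(BJ)/def2-SVP in the gas phase raises the barrier, counted from the separated molecules, by 13.0 kcal/mol, and the calculation then yields a barrier in free energy (harmonic, 1 atm) above the separated molecules at ωB97M-V/def2-TZVP//B3LYP-D3(BJ)/def2-SVP in the gas phase that comes to 27.3 kcal/mol.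

Soft vibrations need a word. In the treatment after Grimme each vibration's entropy is placed between that of a harmonic oscillator and that of a free rotor, closer to the rotor the softer the vibration, while zero-point energy and enthalpy stay harmonic. Treated that way, the step has a barrier in free energy (low modes after Grimme, 1 atm) above the separated molecules at ωB97M-V/def2-TZVP//B3LYP-D3(BJ)/def2-SVP in the gas phase that comes to 27.8 kcal/mol. The standard state remains, and with it changed the answer becomes a barrier in free energy (low modes after Grimme, 1 M) above the separated molecules at ωB97M-V/def2-TZVP//B3LYP-D3(BJ)/def2-SVP in the gas phase that comes to 25.9 kcal/mol.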